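In `C[C:3]#[N+:9][O-:5].C[C:2](c1ncco1)=[S:1]>>C[C:3]1=[N:9][O:5][C@:2](C)(c2ncco2)[S:1]1`, the bonds to make are C3-S1 and O5-C2, while C3-N9 drops to a double bond and S1-C2 drops to a single bond. The molecule on the left is a nitrile oxide: a methyl group sits on C3, C3 is triple-bonded to N9, and N9 carries a positive charge and is bonded to O5, which carries a negative charge. C3, N9 and O5 make a chain of three atoms with C3 and O5 at its ends. The other molecule is a thioketone, with C2 double-bonded to S1. C2 carries a methyl group and an oxazole ring, attached through the ring carbon that lies between the ring nitrogen and the ring oxygen. What is new in the product is a ring of five atoms. In that ring, C2 bears S1 and O5 next to its methyl group and oxazole ring, and it is drawn as a stereocentre with one defined configuration. C3 now bears S1, and the formal charges on N9 and O5 are gone.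

This reaction's class has a card (the numbers of one class's reactions, counted together), which rests on 34 reactions of our own computing; each is, as drawn, a 1,3-dipolar cycloaddition of a nitrile oxide to a thiocarbonyl group; without exception they pair a nitrile oxide with a thioaldehyde whose thioformyl group stands on a saturated carbon or an aromatic ring, or a thioketone; in all they have 11 to 21 non-hydrogen atoms. Measured from the separated molecules, every barrier here is an electronic energy at ωB97M-V/def2-TZVP//B3LYP-D3(BJ)/def2-SVP in the gas phase. Half of the card's barriers lie under 3.5 kcal/mol, half over it; the middle eight tenths reach from 1.7 kcal/mol to 5.5 kcal/mol. How far the median of the others carries as an estimate, the members show: left out in turn and given it, they are missed by 1.2 kcal/mol on the mean; for 79% of them it lies within two kcal/mol. This reaction's own estimate, made without it, is 3.6 kcal/mol. This reaction's calculated barrier is 3.3 kcal/mol. Of the card's barriers eight in ten fill a range, and this one lies inside it. Estimate and calculation lie 0.3 kcal/mol apart, the estimate too high; on the mean the card errs by 1.2 kcal/mol, so this miss is the smaller. At the saddle point, eight of ten of the card's reactions show C3-S1 at 2.35 Å to 2.49 Å; estimate 2.43 Å, calculation 2.39 Å; eight of ten of the card's reactions show O5-C2 at 2.34 Å to 2.57 Å; estimate 2.49 Å, calculation 2.38 Å.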